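In the reaction `C[c:4]1[n:5][n:6](-c2cc(F)cc(F)c2)[c:7](=O)[o:3]1>>C[C:4]#[N+:5][N-:6]c1cc(F)cc(F)c1.O=[C:7]=[O:3]`, a methyl group sits on C4 and an aryl group on N6. As drawn, from left to right, this step is a loss of carbon dioxide from a 1,3,4-oxadiazol-2(3H)-one to a nitrile imine. The aryl group is a phenyl ring with two fluorine atoms, each meta to the ring carbon bonded to N6. The reactant `C[c:4]1[n:5][n:6](-c2cc(F)cc(F)c2)[c:7](=O)[o:3]1` is built on a five-membered ring of C4, N5, N6, C7 and O3 and carries no formal charge. C7 is a carbonyl carbon: besides its exocyclic oxygen, it is bonded to N6 and O3, whereas O3 links C7 to the methyl-bearing C4. Two bonds break, C4-O3 and N6-C7. They share no atom, and their loss cuts the ring into two fragments. One fragment holds C7, O3 and the exocyclic oxygen; C7-O3 rises to a double bond, and this fragment is carbon dioxide, `O=[C:7]=[O:3]`, with C7 at its centre. The other fragment holds C4, N5 and N6 and is the open chain `C[C:4]#[N+:5][N-:6]c1cc(F)cc(F)c1`. There C4-N5 is drawn as a triple bond, with a formal positive charge on N5 and a formal negative charge on N6. C4 has the methyl carbon and N5 as its two neighbours, and N6 has N5 and the aryl group as its two. All barriers rest on electronic energies from B3LYP-D3(BJ)/def2-SVP; the structures are the gas-phase ones throughout, and a solvent model is laid on them in single-point calculations; every barrier is taken from the reactant at its lowest located minimum. For this step the calculation gives a barrier of 49.4 kcal/mol in a conductor-like polarizable continuum model of acetonitrile and of 49.5 kcal/mol in the SMD (solvation model based on density) continuum model of acetonitrile, a shift of +0.1 kcal/mol with the change of model. Taking the 111 counted steps of the class together, the same change of model shifts the barrier by +0.5 kcal/mol in the median, and by +0.2 kcal/mol to +0.8 kcal/mol in eight of ten; this step, itself counted, lies below that span. If a further step of this class is in question, to get the barrier in the SMD model of acetonitrile, add 0.5 kcal/mol to the one in the conductor-like model of acetonitrile; the margin on that is 0.3 kcal/mol, the span's greatest distance from the median; the margin speaks of the shift alone and leaves open whether either model is right; at 0.3 kcal/mol the margin is over half of the median's 0.5 kcal/mol: the rule says which way the barrier shifts rather than how far. Carried out on this step, the rule gives 49.4 kcal/mol plus 0.5 kcal/mol, that is 49.9 kcal/mol, while the SMD model of acetonitrile gives 49.5 kcal/mol, a distance of 0.4 kcal/mol, outside the margin; had nothing been added, only 0.1 kcal/mol would lie between the two: this step is served better without the rule.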